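In `C[BH-:4](C)[N+:1](c1ccco1)=[CH2:2]>>C[B:4](C)[N:1](c1ccco1)[CH3:2]`, H4-C2 forms. B4-H4 breaks. As drawn, from left to right, this step is a hydride shift from boron to carbon in the Lewis adduct of a borane and an imine. The step starts from the Lewis adduct of the borane and the imine, and the B-N bond stays; the saddle point and the path are computed here for that adduct alone, in the gas phase. The reactant `[CH2:2]=[N+:1]([BH-:4](C)C)c1ccco1` holds boron B4 with four substituents: two methyl groups, the hydrogen H4 and N1. B4 bears a formal negative charge. N1 bears a formal positive charge and carries, beside B4, a double bond to the methylene carbon C2 and a furan ring. That ring has five members, four carbons and one oxygen, and its point of attachment is a carbon next to the oxygen. In the product `C[B:4](C)[N:1]([CH3:2])c1ccco1`, the former H4 is bonded to C2, which bears three hydrogens and has become a methyl group on nitrogen. C2-N1 drops to a single bond. B4 has three substituents, the two methyl groups and N1, and its formal charge is gone. N1 has three single bonds, to B4, C2 and the ring carbon, and its formal charge is gone as well. H4 passes from B4 to C2, two atoms that are both bonded to N1. Every barrier here is an electronic energy at B3LYP-D3(BJ)/def2-SVP; the geometries are those optimised in the gas phase, and a solvent model enters by single-point energies on them; as its zero a barrier has the reactant at its lowest located minimum. For this step the calculation gives a barrier of 23.5 kcal/mol in the gas phase and of 25.4 kcal/mol in a conductor-like polarizable continuum model of acetonitrile, and the shift is +1.9 kcal/mol. Across the 108 steps counted in this class, the median shift of the barrier is +2.7 kcal/mol; eight of ten lie between +1.9 kcal/mol and +3.3 kcal/mol; this step, itself counted, lies at the lower edge of that span. For a further step that belongs to this class, the barrier in the conductor-like model of acetonitrile is estimated as the one in the gas phase plus 2.7 kcal/mol; the margin on that is 0.8 kcal/mol, the farthest that the span runs from its median; no error of a continuum model is in that margin, only the spread of the shift. Worked through for this step, 23.5 kcal/mol plus 2.7 kcal/mol equals 26.2 kcal/mol; computed in the conductor-like model of acetonitrile, the barrier is 25.4 kcal/mol, so that 0.8 kcal/mol lies between the two, inside the margin; the barrier in the gas phase, left as it is, lies 1.9 kcal/mol from the value computed in the conductor-like model of acetonitrile.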